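Bonds to make and break, by label: read them off `COC[C:4]#[N+:7][CH-:3]/[C:8](C)=[N:1]/C>>COC[c:4]1[n:1](C)[c:8](C)[cH:3][n:7]1`. The step drawn here, read from left to right, is a ring closure of a C-imidoyl nitrile ylide to an imidazole. Only C4-N1 has to be made, and no bond is broken outright. The reactant's reacting chain runs C4, N7, C3, C8, N1, with a formal plus on N7 and a formal minus on C3, which carries one hydrogen. C4 is the nitrile carbon, triple-bonded to N7, and it bears the methoxymethyl group. C8 is the imine carbon, double-bonded to N1, and it bears a methyl group; N1 bears the other methyl group. C4-N1 joins the two ends of the chain into a five-membered ring, and the product carries no formal charge. Writing that ring with localised double bonds, C3-C8 rises to a double bond, C8-N1 drops to a single bond, and C4-N7 is a double bond where the reactant has a triple one. N7 ends up as the ring nitrogen with no substituent. The zero of every barrier is the reactant at its lowest located minimum; the level is B3LYP-D3(BJ)/def2-SVP throughout, and the kind of energy is electronic; a solvent model enters by single points alone, on the geometries optimised in the gas phase. For this step a barrier of 2.4 kcal/mol in the gas phase stands beside one of 2.8 kcal/mol in a conductor-like polarizable continuum model of toluene; the shift with the change of medium is +0.4 kcal/mol. Among the steps counted for the class, 64 in all, the median shift of the barrier is +0.5 kcal/mol; eight of ten lie between +0.2 kcal/mol and +0.8 kcal/mol; this step, itself counted, lies within that span. When a further step of the class is taken up, the class's rule gives that step's barrier in the conductor-like model of toluene as the one in the gas phase plus 0.5 kcal/mol, plus or minus 0.3 kcal/mol, the span's greatest distance from the median; no error of a continuum model is in that margin, only the spread of the shift; at 0.3 kcal/mol the margin is over half of the median's 0.5 kcal/mol: the rule says which way the barrier shifts rather than how far. For the step at hand, 2.4 kcal/mol plus 0.5 kcal/mol gives 2.9 kcal/mol; in the conductor-like model of toluene the calculation finds 2.8 kcal/mol; the two lie 0.1 kcal/mol apart, inside the margin; with nothing added the gap would be 0.4 kcal/mol.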